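What exactly changes between the two sides of this step, atom by atom?

Start with what the drawing puts on the reacting atoms: `COC(=O)N[C:1](COC/[CH:5]=[CH:7]/[CH:3]=[CH2:4])=[CH2:6]>>COC(=O)N[C@:1]12COC[C@H:5]1[CH:7]=[CH:3][CH2:4][CH2:6]2`. C1 carries the nitrogen of a methyl carbamate group and a methylene arm that leads through an ether oxygen to C5. C6 is a bare methylene end, and C4 is a methylene end as well. C5 and C7 and C3 each carry one hydrogen.

As drawn, from left to right, this step is an intramolecular Diels-Alder reaction.

The left side is one open-chain molecule: a conjugated diene running from C5 to C4, and an alkene, C6-C1, joined to it by that ether arm. The right side is one bicyclic molecule. Two bonds form, C4-C6 and C5-C1. C4-C3, C7-C5 and C6-C1 each drop to a single bond, and C3-C7 rises to a double bond. No pair of bonded atoms comes apart. The new six-membered carbon ring runs C1, C6, C4, C3, C7, C5. A five-membered ring holding the ether oxygen shares the new C5-C1 bond with it. On the right side, the carbamate nitrogen stands on C1, a ring-fusion carbon with no hydrogen, and C5, the other ring-fusion carbon, keeps its hydrogen.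

Both reaction energies are taken between the reactant and the product, each at its lowest located minimum, the reactant side's energy being taken off the product side's; the class is one in which one molecule becomes another; the level is B3LYP-D3(BJ)/def2-SVP in the gas phase, for geometries and harmonic frequencies too; free energies are for ideal gases at 298.15 K, each species at 1 atm. A correction of +6.5 kcal/mol leads from this step's reaction energy of -32.3 kcal/mol in electronic energy to -25.8 kcal/mol in free energy. Zero-point energy and thermal enthalpy give +2.2 kcal/mol of the correction, the entropy term +4.3 kcal/mol. Over all 14,077 computed steps in which one molecule becomes another, whatever their class, none larger than 26 non-hydrogen atoms, the correction has a median of 0.0 kcal/mol, and four in five lie between -1.7 kcal/mol and +2.8 kcal/mol; without a class to go by, the estimate is the electronic reaction energy itself, give or take 2.8 kcal/mol. Set apart as this class, 360 counted steps show a median correction of +7.5 kcal/mol, with +6.3 kcal/mol to +9.1 kcal/mol for four in five; this step lies inside that range. The class's rule gives a further step's reaction energy in free energy as its electronic reaction energy plus 7.5 kcal/mol, give or take 1.6 kcal/mol, that range's farthest reach from its median; it is the correction's spread that the margin measures: how accurate the reaction energy is at this level is another matter. This step by the coarser rule: -32.3 kcal/mol unchanged, against -25.8 kcal/mol from the calculation, a gap of 6.5 kcal/mol, outside that rule's margin of 2.8 kcal/mol. The class's rule on this step: -32.3 kcal/mol plus 7.5 kcal/mol gives -24.8 kcal/mol, 1.0 kcal/mol from the computed -25.8 kcal/mol, inside the class's margin of 1.6 kcal/mol; here the class's rule comes nearer.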